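`C[Si](C)(C)O[C@@H]1C[C@H:9]2[CH:4]=[CH:1][C@@H:5]1[C:7](=O)[O:8]2`

In the reactant, the trimethylsilyloxy group sits on the ring carbon adjacent to C5, and a methylene separates that carbon from C9. Each of C5 and C9 bears one hydrogen. The step as drawn is `C[Si](C)(C)O[C@@H]1C[C@H:9]2[CH:4]=[CH:1][C@@H:5]1[C:7](=O)[O:8]2>>O=[C:7]=[O:8].C[Si](C)(C)O[C@@H]1C[CH:9]=[CH:4][CH:1]=[CH:5]1`. As drawn, from left to right, this step is a retro-Diels-Alder loss of carbon dioxide from the bicyclic adduct of a 2-pyrone and an alkene.

The left side is a single molecule, a bicyclic lactone whose carbocycle holds six atoms. Its ester bridge, C7 with its carbonyl oxygen and the ring oxygen O8, spans C5 and C9, and the alkene C1-C4 spans the same two carbons by a second route. The right side holds two molecules: carbon dioxide, built from C7, O8 and the carbonyl oxygen, and the trimethylsilyl ether of a cyclohexadiene, `C[Si](C)(C)O[C@H]1[CH:5]=[CH:1][CH:4]=[CH:9]C1`. Two bonds break, C5-C7 and C9-O8, and these are the two links that tie the ester bridge to the carbocycle. No bond forms between atoms that were unconnected on the left; the new bonds are second bonds between atoms already joined. C5-C1 rises to a double bond, and C4-C9 rises to a double bond. O8-C7 rises to a double bond as well, which gives the second carbonyl of carbon dioxide. C1-C4 drops to a single bond, and it now links the two alkene units of the diene. C5 and C9 carry stereo marks on the left and none on the right, where each is a carbon of a double bond.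

The two reaction energies told here are taken between the separate, relaxed molecules of the two sides, as the product side's energy less the reactant side's; in this class one molecule becomes two; the geometries, the harmonic frequencies and the energies all come from one level, B3LYP-D3(BJ)/def2-SVP in the gas phase. A correction of -4.0 kcal/mol leads from this step's reaction energy of -0.8 kcal/mol in electronic energy to -4.8 kcal/mol with zero-point energy. The correction is a change in zero-point energy, the energy that every vibration keeps even at absolute zero: two molecules made from one have fewer vibrations together than the one had. Whatever the class, over 8,144 computed steps in which one molecule becomes two, the largest with 24 non-hydrogen atoms, the corrections have their median at -3.8 kcal/mol; -5.0 kcal/mol to -2.4 kcal/mol holds four in five; a step of an unknown class can go by this: take 3.8 kcal/mol off its electronic reaction energy, give or take 1.4 kcal/mol. In this one class 384 steps are counted: median correction -3.6 kcal/mol, four fifths of them between -3.8 kcal/mol and -3.1 kcal/mol; this step lies under that range. The reaction energy with zero-point energy of a further step of this class is estimated by its electronic reaction energy less 3.6 kcal/mol, the margin being 0.5 kcal/mol, that range's farthest reach from its median; neither margin says how accurate a reaction energy is at this level: each measures the spread of the correction. On this step the coarser rule gives -4.6 kcal/mol against -4.8 kcal/mol computed: 0.2 kcal/mol apart, inside the coarser rule's margin of 1.4 kcal/mol. The class's rule on this step: -0.8 kcal/mol less 3.6 kcal/mol gives -4.4 kcal/mol, 0.4 kcal/mol from the computed -4.8 kcal/mol, inside the class's margin of 0.5 kcal/mol; the nearer estimate is the coarser one; a step beyond the end of the class's range that lies nearer the median can still lie inside the class's margin, which is that range's longer side.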